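Start with the groups on and next to the reacting atoms in the step as drawn: `C[C:2]1=[CH:8][C@@H:1]2[C:3](=O)[O:5][C@H:11]1[C:4](C(F)(F)F)=[C:7]2C>>C[c:2]1[cH:8][cH:1][c:7](C)[c:4](C(F)(F)F)[cH:11]1.O=[C:3]=[O:5]`. The step drawn here, read from left to right, is a retro-Diels-Alder loss of carbon dioxide from the bicyclic adduct of a 2-pyrone and an alkyne.

On the left stands a single molecule, a bicyclic cyclic ester. Its two bridgeheads are C1 and C11, and each carries one hydrogen. C1 is bonded to the carbonyl carbon C3, and C11 to the ring oxygen O5. C3 and O5 are joined to each other, and this ester link forms one of the three bridges between C1 and C11. The other two bridges are carbon-carbon double bonds. In one of them, C8 carries a hydrogen and is bonded to C1, while C2 carries a methyl group and is bonded to C11. In the other, C7 carries a methyl group and is bonded to C1, while C4 carries the trifluoromethyl group and is bonded to C11. C1 and C11 are drawn as stereocentres.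

On the right stand two molecules. One is carbon dioxide, built from C3, O5 and the carbonyl oxygen. The other is a benzene ring of C1, C8, C2, C11, C4 and C7 with three substituents: the two methyl groups, para to each other, and the trifluoromethyl group, ortho to the methyl group on C7.

Two bonds are gone on the product side, C1-C3 and C11-O5. The drawing shows no link between atoms that stood apart on the left. O5-C3 rises to a double bond. The single bonds C1-C8, C1-C7, C2-C11 and C11-C4 become bonds of the benzene ring, and so do the double bonds C8-C2 and C7-C4.

Each reaction energy is taken between the separate, relaxed molecules of the two sides; the geometries come from B3LYP-D3(BJ)/def2-SVP and stay the same at both levels; the energies are electronic, in the gas phase. The reaction energy of this step is -49.4 kcal/mol at B3LYP/def2-SVP, -43.9 kcal/mol at B3LYP-D3(BJ)/def2-SVP, a shift of +5.5 kcal/mol. Among the 367 steps counted for this class, the same change of level shifts the reaction energy by +5.7 kcal/mol in the median, by +5.4 kcal/mol to +6.4 kcal/mol in eight of ten; this step is among those counted and lies inside that span. For a further step in this class, the estimate of the reaction energy at B3LYP-D3(BJ)/def2-SVP is the value at B3LYP/def2-SVP plus 5.7 kcal/mol, allowing 0.7 kcal/mol, as far as that span reaches from the median; what the margin covers is the shift's spread among the counted steps, not the error of either level. For this step the rule yields -49.4 kcal/mol plus 5.7 kcal/mol, that is -43.7 kcal/mol, against -43.9 kcal/mol at B3LYP-D3(BJ)/def2-SVP, a gap of 0.2 kcal/mol, inside the margin.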